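Bonds to make and break in `CC(C)C[C:8]1=[CH:3][CH:7]=[CH:9][S:2][C:5]1(C)C>>CC(C)C[C:8](/[CH:3]=[CH:7]\[CH:9]=[S:2])=[C:5](C)C`: S2-C5 is the one that has to break. The step drawn here, read from left to right, is a six-electron ring opening of a 2H-thiopyran, in which the bond from sulfur to the saturated ring carbon breaks, to an open-chain thiocarbonyl compound with a cis middle double bond.

The reactant is a six-membered ring of one sulfur and five carbons. S2 is held by single bonds to C5 and C9. C5 carries two methyl groups and is joined to C8, which carries an isobutyl group. C8 is double-bonded to C3, C3 is single-bonded to C7, and C7 is double-bonded to C9. C3, C7 and C9 carry one hydrogen each.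

The product is an isomer of the reactant, one molecule in and one molecule out, with no formal charge on either side. No two atoms that stand apart in the reactant are joined in the product. The new double bonds are the change: S2-C9 rises to a double bond, C3-C7 rises to a double bond, and C5-C8 rises to a double bond. C8-C3 drops to a single bond, and C7-C9 drops to a single bond. S2 now ends the chain, bonded to C9 alone. C8 is the branch point of the product, joined to C3, to C5 and to the isobutyl group.

By reaction energy is meant the difference between the reactant and the product, each at its lowest located minimum; the comparison is of electronic energies in the gas phase; one set of geometries, optimised at B3LYP-D3(BJ)/def2-SVP, serves both levels. From B3LYP/def2-SVP to B3LYP-D3(BJ)/def2-SVP this step's reaction energy goes from 13.6 kcal/mol to 16.6 kcal/mol; the shift is +3.0 kcal/mol. Over 290 counted steps of this class, shifts run from +1.4 kcal/mol to +4.0 kcal/mol in eight cases of ten, with a median of +2.7 kcal/mol; this step, one of those counted, lies inside that span. For a further step of this class, the reaction energy at B3LYP-D3(BJ)/def2-SVP is estimated as the one at B3LYP/def2-SVP plus 2.7 kcal/mol, with a margin of 1.3 kcal/mol (how far that span reaches from its median); the margin is on the shift between the two levels alone, not on how accurate either level is. Applied to this step, the rule turns 13.6 kcal/mol into 16.3 kcal/mol (plus 2.7 kcal/mol); the value computed at B3LYP-D3(BJ)/def2-SVP is 16.6 kcal/mol, a gap of 0.3 kcal/mol, inside the margin.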